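The step as drawn is `CC(C)C/[C:6]([CH-:3][N+:5]#[C:1]C)=[N:2]\C>>CC(C)C[c:6]1[cH:3][n:5][c:1](C)[n:2]1C`, with a methyl group on C1, another methyl group on N2, an isobutyl group on C6 and one hydrogen on C3. As drawn, from left to right, this step is a ring closure of a C-imidoyl nitrile ylide to an imidazole. The reactant is an open chain of five labelled atoms with C1 and N2 at its two ends. C1-N5 is drawn as a triple bond and C6-N2 as a double bond. N5 bears a formal positive charge and C3 a formal negative charge; the two cancel, and the reactant is neutral overall. The product is a neutral five-membered ring of three carbons and two nitrogens. C1-N2 is the one new bond, and it closes that ring. No bond is lost between the two sides. C1-N5 drops to a double bond, C6-N2 drops to a single bond, and C3-C6 rises to a double bond. The formal charges on N5 and C3 are absent from the product. The class is one in which one molecule becomes another; energies, geometries and harmonic frequencies alike come from B3LYP-D3(BJ)/def2-SVP, gas phase; the two reaction energies told here are taken between the reactant and the product, each at its lowest located minimum, as the product side's energy less the reactant side's. A correction of +2.8 kcal/mol leads from this step's reaction energy of -61.2 kcal/mol in electronic energy to -58.4 kcal/mol with zero-point energy. Every vibration keeps some energy even at absolute zero, its zero-point energy; no molecule is gained or lost here, so the correction reflects stiffer or softer vibrations, not more or fewer of them. For the 14,077 computed steps of whatever class in which one molecule becomes another, the largest with 26 non-hydrogen atoms, the corrections centre on a median of 0.0 kcal/mol, with four in five between -0.9 kcal/mol and +1.8 kcal/mol; for any such step of a class not counted here the electronic reaction energy stands as the estimate; margin 1.8 kcal/mol. Within the class, over 43 counted steps, the correction has its median at +3.0 kcal/mol; +2.7 kcal/mol to +3.3 kcal/mol holds four of five; this step lies inside that range. To estimate the reaction energy with zero-point energy of a further step of this class, add 3.0 kcal/mol to its electronic reaction energy and allow 0.3 kcal/mol (how far that range reaches from its median); such a margin covers the correction alone and says nothing of how accurate either reaction energy is. This step by the coarser rule: -61.2 kcal/mol unchanged, against -58.4 kcal/mol from the calculation, a gap of 2.8 kcal/mol, outside that rule's margin of 1.8 kcal/mol. With the class known, -61.2 kcal/mol plus 3.0 kcal/mol comes to -58.2 kcal/mol, which leaves 0.2 kcal/mol to the computed -58.4 kcal/mol, inside the class's margin of 0.3 kcal/mol; of the two the class's rule lands nearer.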